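`C[N+:5](=[CH2:7])[C-:2](C#N)[CH:1]=[O:4]>>C[N:5]1[CH2:7][O:4][CH:1]=[C:2]1C#N`

`COC(=O)C[C:1]([C-:2](C#N)[N+:5](C)=[CH2:7])=[O:4]>>COC(=O)C[C:1]1=[C:2](C#N)[N:5](C)[CH2:7][O:4]1`

Read from left to right, both reactions drawn here are of one class: each is a ring closure of an acyl azomethine ylide to a 4-oxazoline.

The single change between the two structures sits on C1: the hydrogen member has a hydrogen there, and the (methoxycarbonyl)methyl member has a methylene carrying a methyl ester in its place. Everything else in the two starting molecules is the same. Each is an open chain built around C2, which bears the formal negative charge, a cyano group and the carbonyl carbon C1. On its other side C2 is joined to N5, which bears the formal positive charge and a methyl group and is double-bonded to the methylene end C7. C1 is double-bonded to O4, so the hydrogen member starts as an aldehyde and the (methoxycarbonyl)methyl member as a ketone. One bond forms, C7-O4, and it closes the ring; no bond breaks in either reaction. C1-O4 drops to a single bond, N5-C7 drops to a single bond, and C2-C1 rises to a double bond. The changed group stands on C1, next to O4, which takes up the new bond, and C1 itself gets no new neighbour. Each product is a five-membered ring of one oxygen, one nitrogen and three carbons. The methyl group on N5 and the cyano group on C2 stay in place, and C7 ends as a methylene between N5 and O4.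

One set of geometries, from B3LYP-D3(BJ)/def2-SVP, serves both levels; the numbers compared are electronic energies in the gas phase; both members' barriers are counted from the reactant at its lowest located minimum; gaps of 1.0 kcal/mol or less are left uncalled.

At B3LYP-D3(BJ)/def2-SVP one finds a barrier of 11.1 kcal/mol for the hydrogen member and of 9.2 kcal/mol for the (methoxycarbonyl)methyl member, a gap of 1.9 kcal/mol with the (methoxycarbonyl)methyl member as the lower.

At ωB97M-V/def2-TZVP, the hydrogen member has a barrier of 8.6 kcal/mol and the (methoxycarbonyl)methyl member one of 7.2 kcal/mol; between the two lies a gap of 1.4 kcal/mol, the (methoxycarbonyl)methyl member being the lower.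

Set against B3LYP-D3(BJ)/def2-SVP, ωB97M-V/def2-TZVP moves the hydrogen member's barrier by -2.5 kcal/mol and the (methoxycarbonyl)methyl member's by -2.0 kcal/mol; the gap, the (methoxycarbonyl)methyl member's barrier less the hydrogen member's, goes from -1.9 kcal/mol to -1.4 kcal/mol: a move of 0.5 kcal/mol.

Taking the counted pairs of the class together, 30 pairs of 33 reactions, a single barrier moves by a median of 2.2 kcal/mol, the gap of a pair by a median of 0.4 kcal/mol, signs left aside; eight of ten gaps stay within 0.6 kcal/mol; of the 16 pairs whose gap is called at B3LYP-D3(BJ)/def2-SVP, the order at ωB97M-V/def2-TZVP is the same in 12, the reverse in none and too close to call in 4; the class's count takes in this pair too.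

Should a further pair of this class come up, the gap at ωB97M-V/def2-TZVP is usually found within 0.6 kcal/mol of the gap at B3LYP-D3(BJ)/def2-SVP; a barrier by itself moves by 2.2 kcal/mol in the median, at least twice as far as a gap (0.4 kcal/mol); what is counted is what the change of level does to a pair's gap, not the error of either level.

Here the gap moves by 0.5 kcal/mol, which is within the allowance of 0.6 kcal/mol; and the order stands: the lower barrier is the (methoxycarbonyl)methyl member's at B3LYP-D3(BJ)/def2-SVP and at ωB97M-V/def2-TZVP.

How often such an estimate holds was counted on some computed cases of the class; for further cases it may hold less often.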